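The forecaster in this case could see the structures and the bonds that change, along with the level and the medium; it could see no energy, no length and no bond order. The step before it is `C[N:2]=[N+:3]=[N-:4].C[C:8](C=O)=[CH2:5]>>C[N:2]1[N:3]=[N:4][C@:8](C)(C=O)[CH2:5]1`. The step drawn here, read from left to right, is a 1,3-dipolar cycloaddition of an azide to an alkene. Partner A is `C[N:2]=[N+:3]=[N-:4]`, which bears N2, N3 and N4, and partner B is `[CH2:5]=[C:8](C)C=O`, which bears C5 and C8.

In the drawing, N2 carries a methyl group, C5 is a methylene end, and C8 bears a methyl group and the aldehyde group. Two bonds form, N2-C5 and N4-C8, and a ring of five atoms closes through N3.

The forecaster reasoned that conjugation with the aldehyde group would leave the alkene electron-poor. It reasoned that the filled orbital of the azide would meet the empty orbital of the alkene, with the largest coefficients expected on N2 and C5. The forecaster expected N2-C5 to be the shorter forming bond at the transition state because C5 would be the favoured terminus. It expected N4-C8 to be the longer of the two because the nitrogen would meet the less electrophilic position at a carbon bearing methyl and aldehyde groups. Azides were thought to be poor dipoles for alkenes. The forecaster judged that the substitution at C8 would add cost and that the aldehyde group would help. The forecaster inferred a figure for the climb from the complex of the two partners. The forecaster concluded that the transition state would be early because both forming bonds would still be long and the closure to a neutral ring would release energy.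

The optimised saddle point has a single imaginary frequency of 408i cm-1, and of the stretching of the two forming bonds in the imaginary mode, N2-C5 makes up 57%. The optimised structure places N2-C5 measuring 2.03 Å at the transition state; the forecast of 2.12 Å for N2-C5 proved 0.09 Å too long, which counts as a hit. The same structure has N4-C8 measuring 2.33 Å; the forecast of 2.40 Å for N4-C8 proved 0.07 Å too long, which counts as a hit.

How far have the bonds come at this point? By bond order is meant the Wiberg bond order in the IAO basis, by charge the IAO charge, at B3LYP-D3(BJ)/def2-SVP. The two new contacts carry a bond order of 0.40 for N2-C5 at the transition state and a bond order of 0.26 for N4-C8. Inside the two partners the structure has a bond order of 1.41 for N2-N3, a bond order of 1.47 for C5-C8 and a bond order of 2.15 for N3-N4. N2-C5 has made 41% of its change in bond order, and N4-C8 has made 27% of its change in bond order. The two forming bonds have made 34% of their change in bond order on average, with a synchronicity of 0.80 at the transition state. As to the position of the saddle point along the path, the blind forecast that the transition state would be early holds: this is an early transition state. Along the path the bonds change in one stage.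

The energies come next. The setting, unless another is named: electronic energy, ωB97M-V/def2-TZVP//B3LYP-D3(BJ)/def2-SVP, the gas phase, with a barrier measured from the complex of the two partners. The cost of reaching this geometry divides between the partners: the electronic distortion energy of partner B at B3LYP-D3(BJ)/def2-SVP in the gas phase, 9.8 kcal/mol, is smaller than that of partner A, 18.2 kcal/mol. Set against that cost stands an electronic interaction energy of -15.8 kcal/mol between the two distorted partners at the transition state at B3LYP-D3(BJ)/def2-SVP in the gas phase. The 18.2 kcal/mol of electronic energy to distort partner A, the 9.8 kcal/mol of electronic energy to distort partner B and the electronic interaction energy of -15.8 kcal/mol between them add up to the barrier of 12.2 kcal/mol in electronic energy above the separated molecules at B3LYP-D3(BJ)/def2-SVP in the gas phase. The path as a whole carries a -25.6 kcal/mol reaction energy in electronic energy between the minima at the two ends of the path at ωB97M-V/def2-TZVP//B3LYP-D3(BJ)/def2-SVP in the gas phase. The climb itself comes out as a barrier of 20.3 kcal/mol in electronic energy above the complex of the two partners at ωB97M-V/def2-TZVP//B3LYP-D3(BJ)/def2-SVP in the gas phase. The blind forecast of 20.5 kcal/mol for the barrier in electronic energy above the complex of the two partners at ωB97M-V/def2-TZVP//B3LYP-D3(BJ)/def2-SVP in the gas phase proved 0.2 kcal/mol too high, which counts as a hit.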